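The forecaster thought first of an alkyl shift tied to a proton transfer, both happening in one step. We can put the structures on the board beside that thought. The reactant is `C[CH2:1][C:4](C)(CC[C:5](N)=[O:6])[OH:7]` and the product is `C[CH2:1][C:5](N)(CC[C:4](C)=[O:7])[OH:6]`. In the reactant C4 bears a methyl group, the ethyl group through C1, the hydroxyl oxygen O7 with H7, and a chain of two methylene groups that reaches the amide carbon C5. In the product C1 sits on C5, the former H7 sits on O6, and C4 is a ketone carbon. Reading the two drawings side by side, C4-C1 breaks and C1-C5 forms. O7-H7 breaks and O6-H7 forms. C4-O7 rises to a double bond, and C5-O6 drops to a single bond. The six reacting atoms make up one ring at the saddle point.

Now the reasoning behind the guesses. The forecaster reasoned that the ethyl group is a poor migrating group, so that both carbon-carbon changes should be strongly developed at the transition state. It reasoned that the amide carbon is a weak electrophile because the amino lone pair feeds into the carbonyl group. The forecaster judged that the product gives up the amide stabilisation, so that the transition state should look like the product. The forecaster expected the proton transfer between the two oxygens to be the easy part, somewhat beyond its middle. From this it expected a strongly stretched carbon-carbon bond and a lengthened oxygen-hydrogen bond at the saddle point. For the height, the forecaster argued that breaking a saturated carbon-carbon bond with no catalyst should be costly.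

We turn to the geometry. The calculation gives, for the saddle point, C1-C5 at 2.36 Å and O6-H7 at 1.06 Å and C4-C1 at 2.33 Å and O7-H7 at 1.40 Å at the transition state. For the electronic side we need a convention: by bond order is meant the Wiberg bond order in the IAO basis, by charge the IAO charge, at B3LYP-D3(BJ)/def2-SVP on the data set's geometries. Among the two forming bonds, the calculation finds that the bond order of O6-H7 at the transition state, 0.59, is larger than that of C1-C5, 0.32. Among the two breaking bonds, the bond order of C4-C1 at the transition state, 0.34, is larger than that of O7-H7, 0.27. The two carbon-oxygen bonds come out with a C4-O7 bond order of 1.48 at the transition state and a C5-O6 bond order of 1.25. On how far the carbon-carbon pair has come: C4-C1 has made 66% of its change in bond order, and C1-C5 has made 32% of its change in bond order. The forming C1-C5 bond is thus less developed than the forecaster expected. On the proton's two bonds: at the transition state, O7-H7 and O6-H7 are about equally far along. Over the whole set, the four forming and breaking bonds have made 60% of their change in bond order on average at the transition state. The migrating carbon carries, by the calculation, -0.45 e on C1, between 0.35 e on C4 and 0.41 e on C5.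

Next we ask how high this saddle point stands, and for that we fix the convention: what follows is electronic energy at B3LYP-D3/TZVP in the gas phase wherever nothing else is named, with each barrier counted from the reactant as the data set optimised it on its own. The RGD1 data set reports no path followed from this saddle point at a DFT level; it assigned the saddle point to this reaction with a trained classifier; the energies, at B3LYP-D3/TZVP, are the set's own, and the bond orders and charges are ours, at B3LYP-D3(BJ)/def2-SVP on the set's geometries. The calculation gives a barrier of 72.6 kcal/mol in electronic energy at B3LYP-D3/TZVP in the gas phase (above the reactant as the data set optimised it on its own). Between the two sides it gives a 13.6 kcal/mol reaction energy in electronic energy at B3LYP-D3/TZVP in the gas phase (between the molecules of the two sides, each as the data set optimised it on its own). For the way back it gives a 58.9 kcal/mol reverse barrier in electronic energy at B3LYP-D3/TZVP in the gas phase (above the product as the data set optimised it on its own).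

That leaves the verdicts, item by item. On the carbon-carbon bond that breaks: the blind forecast of 2.25 Å for C4-C1 at the transition state was 0.08 Å too short, which counts as a hit. On the hydroxyl bond that breaks: the forecast of 1.30 Å for O7-H7 was 0.10 Å too short, which counts as a hit. On the position of the saddle point: the blind forecast that the transition state would be late holds: the saddle point is late. On the height: the blind forecast of 52.0 kcal/mol for the barrier in electronic energy at B3LYP-D3/TZVP in the gas phase (above the reactant as the data set optimised it on its own) was 20.6 kcal/mol too low.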